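Start with the drawing: `C/[N+:9]([O-:1])=[CH:6]/C1CC1.C/[CH:2]=[CH:8]/CC#N>>C[N:9]1[O:1][C@@H:8](CC#N)[C@H:2](C)[C@@H:6]1C1CC1`. On the left, N9 carries a methyl group and O1, and its neighbour C6 carries a cyclopropyl ring. In the other partner, C2 carries a methyl group and C8 carries a cyanomethyl group, so a methylene separates the cyano group from C8.

As drawn, from left to right, this step is a 1,3-dipolar cycloaddition of a nitrone to an alkene.

The new bonds C6-C2 and O1-C8 close a five-membered ring of O1, N9, C6, C2 and C8 in the product. The transition state here is the exo one.

From the structures alone a forecaster reasoned that an internal alkene with two substituents would be harder to approach than a terminal one. It also expected the frontier-orbital gap to stay fairly wide, with no conjugating group to activate either partner. For the overall energy, the forecaster expected a good gain from turning a carbon-carbon pi bond and the pi system of the nitrone into two new sigma bonds. It expected the cost of closing the ring, with three neighbouring substituents on it, to pay back part of that gain.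

Now the height of the climb. What follows is electronic energy at ωB97M-V/def2-TZVP on geometries from B3LYP-D3(BJ)/def2-SVP in the gas phase, with each barrier counted from the separated molecules, wherever nothing else is named. The calculation puts the climb to the saddle point at a barrier of 17.1 kcal/mol at ωB97M-V/def2-TZVP//B3LYP-D3(BJ)/def2-SVP in the gas phase, in electronic energy, above the separated molecules. The blind forecast of 18.5 kcal/mol for the barrier in electronic energy above the separated molecules at ωB97M-V/def2-TZVP//B3LYP-D3(BJ)/def2-SVP in the gas phase turned out 1.4 kcal/mol too high, which counts as a hit.

With zero-point energy comes a barrier of 18.9 kcal/mol at ωB97M-V/def2-TZVP//B3LYP-D3(BJ)/def2-SVP in the gas phase, in electronic energy with zero-point energy, above the separated molecules. Enthalpy stands at a barrier of 18.0 kcal/mol at ωB97M-V/def2-TZVP//B3LYP-D3(BJ)/def2-SVP in the gas phase, in enthalpy, above the separated molecules. The harmonic free energy shows a barrier of 33.1 kcal/mol at ωB97M-V/def2-TZVP//B3LYP-D3(BJ)/def2-SVP in the gas phase, in free energy (harmonic, 1 atm), above the separated molecules. Treating the low modes after Grimme gives a barrier of 33.4 kcal/mol at ωB97M-V/def2-TZVP//B3LYP-D3(BJ)/def2-SVP in the gas phase, in free energy (low modes after Grimme, 1 atm), above the separated molecules.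

The standard state of a free energy for dissolved molecules is the fixed concentration at which each species is counted. The molar standard state brings a barrier of 31.2 kcal/mol at ωB97M-V/def2-TZVP//B3LYP-D3(BJ)/def2-SVP in the gas phase, in free energy (harmonic, 1 M), above the separated molecules. Low modes after Grimme on that same standard state give a barrier of 31.5 kcal/mol at ωB97M-V/def2-TZVP//B3LYP-D3(BJ)/def2-SVP in the gas phase, in free energy (low modes after Grimme, 1 M), above the separated molecules.

Everything so far starts from the separated molecules. The minimum at the reactant end of the path is the complex of the two partners, a second starting point. Counted from it, the computed climb is a barrier of 26.5 kcal/mol at ωB97M-V/def2-TZVP//B3LYP-D3(BJ)/def2-SVP in the gas phase, in electronic energy, above the complex of the two partners. Free energy from that same complex comes to a barrier of 31.3 kcal/mol at ωB97M-V/def2-TZVP//B3LYP-D3(BJ)/def2-SVP in the gas phase, in free energy (harmonic, 1 M), above the complex of the two partners.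

Last, where the step leads. The two sides show a reaction energy of -34.0 kcal/mol at ωB97M-V/def2-TZVP//B3LYP-D3(BJ)/def2-SVP in the gas phase, in electronic energy, between the separate, relaxed molecules of the two sides. The blind forecast of -23.0 kcal/mol for the reaction energy in electronic energy between the separate, relaxed molecules of the two sides at ωB97M-V/def2-TZVP//B3LYP-D3(BJ)/def2-SVP in the gas phase turned out 11.0 kcal/mol too high. The path has a reaction energy of -23.1 kcal/mol at ωB97M-V/def2-TZVP//B3LYP-D3(BJ)/def2-SVP in the gas phase, in electronic energy, between the minima at the two ends of the path. The geometry method gives a reaction energy of -16.4 kcal/mol at B3LYP-D3(BJ)/def2-SVP in the gas phase, in electronic energy, between the minima at the two ends of the path.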